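Notes to self: diazo partner plus alkene, four paths. Start with the drawn molecules. The diazo molecule `C[CH:6]=[N+:7]=[N-:1]` carries a methyl and a hydrogen on C6, with N7 in the middle and N1 bare at the far end. The alkene `C[C:3](C)=[CH:9]C1CC1` has two methyl groups on C3 and, across the double bond, a hydrogen and a cyclopropyl group on C9. Each partner has two reacting ends, which gives two ways to pair them.

Path 4 is drawn as `C[CH:6]=[N+:7]=[N-:1].C[C:3](C)=[CH:9]C1CC1>>C[C@@H:6]1[N:7]=[N:1][C:3](C)(C)[C@H:9]1C1CC1`: C6-C9 forms and N1-C3 forms, closing a five-membered ring. Path 3 makes the same two bonds and ends at `C[C@H:6]1[N:7]=[N:1][C:3](C)(C)[C@H:9]1C1CC1`, with the other configuration at C6. Path 2 pairs the ends the other way: C6-C3 forms and N1-C9 forms, ending at `C[C@@H:6]1[N:7]=[N:1][C@H:9](C2CC2)[C:3]1(C)C`. Path 1 makes those same two bonds and ends at `C[C@H:6]1[N:7]=[N:1][C@H:9](C2CC2)[C:3]1(C)C`, again with the other configuration at C6. In all four, C6-N7 and C3-C9 each drop to a single bond.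

What would one guess from this alone? The forecaster reasoned that the pairing of ends would weigh more than the choice of face. The forecaster thought that slim N1 could reach the gem-dimethyl carbon C3 with ease, while C6 would meet two methyl groups there. The forecaster expected that paths 3 and 4 would have barriers below those of paths 1 and 2. The forecaster reasoned that path 3 would hold the methyl on C6 and the cyclopropyl on C9 on the same face of the new ring, eclipsed across C6-C9. Path 4 was expected to keep them on opposite faces and to lie below path 3. The forecaster judged that this contrast would count for less in paths 1 and 2 because C3 would separate the two groups. Path 1 should keep them on opposite faces and should lie slightly below path 2.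

Here the level is ωB97M-V/def2-TZVP//B3LYP-D3(BJ)/def2-SVP in the gas phase, energies are told in electronic energy and a barrier is measured from the separated molecules, save where something else is named. The blind forecast that the barriers would rise in the order path 4, path 3, path 1 and path 2 holds as far as the calculation tells them apart: in rising order of the barrier in electronic energy above the separated molecules at ωB97M-V/def2-TZVP//B3LYP-D3(BJ)/def2-SVP in the gas phase: path 4, 16.5 kcal/mol, and path 3, 17.1 kcal/mol, about the same; path 1, 18.9 kcal/mol, and path 2, 18.9 kcal/mol, about the same.

Now the saddle points, where the reacting atoms form a ring of five atoms on each path. By bond order is meant the Wiberg bond order in the IAO basis, at B3LYP-D3(BJ)/def2-SVP. Path 4 shows lengths of 2.26 Å for C6-C9 and 2.30 Å for N1-C3 at the transition state of path 4. C6-C9 has covered 34% of the way to its product bond order, and N1-C3 has covered 29% of the way to its product bond order.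

Path 3 shows lengths of 2.30 Å for C6-C9 and 2.26 Å for N1-C3 at the transition state of path 3. C6-C9 has covered 34% of the way to its product bond order, and N1-C3 has covered 30% of the way to its product bond order. Read side by side, C6-C9 and N1-C3 are about equally far along at the transition state of path 3.

Turning to the other pairing, path 2 shows lengths of 2.28 Å for C6-C3 and 2.27 Å for N1-C9 at the transition state of path 2. C6-C3 has covered 35% of the way to its product bond order, and N1-C9 has covered 31% of the way to its product bond order. Read the same way, C6-C3 and N1-C9 are about equally far along at the transition state of path 2.

Path 1 shows lengths of 2.28 Å for C6-C3 and 2.27 Å for N1-C9 at the transition state of path 1. C6-C3 has covered 35% of the way to its product bond order, and N1-C9 has covered 31% of the way to its product bond order. Here too, C6-C3 and N1-C9 are about equally far along at the transition state of path 1. Over the whole set, the transition state is early in all four paths.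

Back to the energies. Take the two paths that make C6-C9. The barrier in electronic energy above the separated molecules at ωB97M-V/def2-TZVP//B3LYP-D3(BJ)/def2-SVP in the gas phase of path 3 and that of path 4 lie 0.6 kcal/mol apart, which counts as about the same. Path 4 and path 3 lie too close to name a winner. For the other pairing, the barrier in electronic energy above the separated molecules at ωB97M-V/def2-TZVP//B3LYP-D3(BJ)/def2-SVP in the gas phase of path 2 lies 2.4 kcal/mol above that of path 4. The barrier in electronic energy above the separated molecules at ωB97M-V/def2-TZVP//B3LYP-D3(BJ)/def2-SVP in the gas phase of path 1 lies 2.4 kcal/mol above that of path 4. Over the four paths the calculation finds a range of 2.4 kcal/mol between the lowest and the highest value of the barrier in electronic energy above the separated molecules at ωB97M-V/def2-TZVP//B3LYP-D3(BJ)/def2-SVP in the gas phase in the series.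

Now the reaction energies. In rising order of the reaction energy in electronic energy between the separate, relaxed molecules of the two sides at ωB97M-V/def2-TZVP//B3LYP-D3(BJ)/def2-SVP in the gas phase: path 4, -42.7 kcal/mol; path 3, -41.2 kcal/mol; path 2, -40.0 kcal/mol, and path 1, -39.5 kcal/mol, about the same. Does the reaction energy go along with the barrier here?

Among the four paths, in every pair that differs in both, the lower barrier in electronic energy above the separated molecules at ωB97M-V/def2-TZVP//B3LYP-D3(BJ)/def2-SVP in the gas phase goes with the lower reaction energy between the separate, relaxed molecules of the two sides.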